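In `C/[C:6](=[S+:1]\[O-:4])C(=O)C(F)(F)F`, C6 carries a methyl group and a trifluoroacetyl group and stands in a double bond to S1; S1 holds the formal positive charge and is joined to O4, which holds the formal negative charge. In `[CH2:7]=[CH:8]SC`, C8 carries a methylthio group, and C7 at the other end of the double bond is a methylene end. The step as drawn is `C/[C:6](C(=O)C(F)(F)F)=[S+:1]\[O-:4].CS[CH:8]=[CH2:7]>>CS[C@H:8]1[C@@:6](C)(C(=O)C(F)(F)F)[S:1][O:4][CH2:7]1`. The step drawn here, read from left to right, is a 1,3-dipolar cycloaddition of a sulfine (a thiocarbonyl oxide) to an alkene. This sulfine has two forms, and this step starts from the one with the larger group on carbon across from the oxygen; its barrier and reaction energy count from that form alone. Two bonds form: C6-C8 closes between the carbon bearing the trifluoroacetyl group and the carbon bearing the methylthio group, and O4-C7 closes between the oxygen and the methylene end. C6-S1 drops to a single bond, C8-C7 drops to a single bond, and the formal charges on S1 and O4 are gone from the drawn product, a ring of five atoms. The saddle point and the minima on both sides were optimised at B3LYP-D3(BJ)/def2-SVP, in gas phase. The saddle point has its reacting atoms in a ring of five atoms and is endo, with the carbonyl of the trifluoroacetyl group s-cis to the reacting C6-S1 double bond. Every other level here is a single point on those structures. How high does the barrier stand at the level of the optimisation? What number does each single-point level put on it, and on the reaction energy? Unless something else is named, barriers are counted from the separated molecules and given in electronic energy, in the gas phase, at B3LYP-D3(BJ)/def2-SVP. The optimised structures give a barrier of 5.3 kcal/mol above the separated molecules, in electronic energy at B3LYP-D3(BJ)/def2-SVP in the gas phase. For the whole step, the calculation has a -38.4 kcal/mol reaction energy between the separate, relaxed molecules of the two sides, in electronic energy at B3LYP-D3(BJ)/def2-SVP in the gas phase. Now the single points, one level after the other. The first of them, on the saddle point and both minima, comes out with a barrier of 18.9 kcal/mol above the separated molecules, in electronic energy at M06-2X/def2-TZVP//B3LYP-D3(BJ)/def2-SVP in the gas phase. Set against B3LYP-D3(BJ)/def2-SVP, M06-2X/def2-TZVP//B3LYP-D3(BJ)/def2-SVP raises the barrier, counted from the separated molecules, by 13.6 kcal/mol; both barriers are in electronic energy in the gas phase. The step as a whole carries a -31.9 kcal/mol reaction energy between the separate, relaxed molecules of the two sides, in electronic energy at M06-2X/def2-TZVP//B3LYP-D3(BJ)/def2-SVP in the gas phase. What does the second level put on the saddle point? The answer is a barrier of 14.9 kcal/mol above the separated molecules, in electronic energy at PBE0-D3(BJ)/def2-TZVP//B3LYP-D3(BJ)/def2-SVP in the gas phase. Set against B3LYP-D3(BJ)/def2-SVP, PBE0-D3(BJ)/def2-TZVP//B3LYP-D3(BJ)/def2-SVP raises the barrier, counted from the separated molecules, by 9.6 kcal/mol; both barriers are in electronic energy in the gas phase. For the step as a whole, this last single point has a -28.4 kcal/mol reaction energy between the separate, relaxed molecules of the two sides, in electronic energy at PBE0-D3(BJ)/def2-TZVP//B3LYP-D3(BJ)/def2-SVP in the gas phase.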